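The forecaster saw the drawn structures, the list of bonds that change, and the kind of answer asked for; it saw no energy, no distance and no bond order. The reactant `[O:3]1[CH2:1][NH:4][CH2:9]1` is a ring of four atoms in which O3 and N4 are each joined to both methylene carbons, C1 and C9. The products are `[NH:4]=[CH2:1]` and `[O:3]=[CH2:9]`. Two ring bonds are given up: C9-N4 breaks and C1-O3 breaks. In the drawn products C1-N4 rises to a double bond and C9-O3 rises to a double bond. The reacting atoms are the four ring atoms themselves.

From these structures the forecaster reasoned that the lone pair on N4 could push toward C1 while C1-O3 stretches. It reasoned that this bond would therefore be the more stretched of the two at the saddle point, and that C9-N4 would be elongated to a lesser degree. The forecaster argued that an all-carbon ring would open only at great cost, and that the two heteroatoms should bring that cost down without removing it. The forecaster thought that the two new double bonds are strong enough to balance the reaction energetically, and it concluded that the transition state should then lie midway along the path.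

The geometry can be taken up bond by bond. In the ring the optimised structure has a C1-O3 distance of 1.43 Å at the reactant end of the path, and at the saddle point the same pair of atoms shows a C1-O3 distance of 2.20 Å at the transition state. For this oxygen-side distance, the forecast of 2.10 Å for C1-O3 came out 0.10 Å too short, which counts as a hit. The other ring bond starts from a C9-N4 distance of 1.47 Å at the reactant end of the path and is found with a C9-N4 distance of 1.55 Å at the transition state. The forecast of 1.80 Å for C9-N4 came out 0.25 Å too long.

Distances alone leave open what remains of each bond, and for that a definition is needed: the bond orders are of Wiberg's kind, in the IAO basis and the charges are IAO charges, at B3LYP-D3(BJ)/def2-SVP. On that measure the calculation finds C1-O3 with a bond order of 0.39 at the transition state and C9-N4 with a bond order of 0.82. The other two ring bonds appear as C1-N4 with a bond order of 1.52 and C9-O3 with a bond order of 1.19. Expressed as progress, C1-O3 has made 60% of its change in bond order, whereas C9-N4 has made 20% of its change in bond order. The oxygen atom carries -0.42 e on O3 at the reactant end of the path and -0.62 e on O3 at the transition state; nitrogen carries -0.44 e on N4 at the reactant end of the path and -0.29 e on N4 at the transition state. The unevenness of the four bond changes is condensed in a synchronicity of 0.49 at the transition state, and along the path the bonds change in one stage. Averaging over the ring opening, on average the two breaking bonds stand at 40% of their change in bond order at the transition state. Regarding the place of the saddle point on the path, the blind forecast that the transition state would be central does not hold: this is an early transition state.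

The energies remain, and their convention is stated once: what follows is electronic energy at ωB97M-V/def2-TZVP on geometries from B3LYP-D3(BJ)/def2-SVP in the gas phase wherever nothing else is named, with each barrier counted from the minimum at the reactant end of the path. For the step as a whole the computed balance is a 0.1 kcal/mol reaction energy in electronic energy between the minima at the two ends of the path at ωB97M-V/def2-TZVP//B3LYP-D3(BJ)/def2-SVP in the gas phase. The climb to the four-membered saddle point comes out as a barrier of 43.1 kcal/mol in electronic energy above the minimum at the reactant end of the path at ωB97M-V/def2-TZVP//B3LYP-D3(BJ)/def2-SVP in the gas phase. On the height, the blind forecast of 40.0 kcal/mol for the barrier in electronic energy above the minimum at the reactant end of the path at ωB97M-V/def2-TZVP//B3LYP-D3(BJ)/def2-SVP in the gas phase came out 3.1 kcal/mol too low.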